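Let us put both reactants on the board and read what sits on the reacting atoms. The amino member is `[H]/N=[C:7]([C:8](N)=O)/[C:2](C)=[C:6](\C)N` and the hydrogen member is `[H]/N=[C:7]([C:8](N)=O)/[C:2](C)=[CH:6]\C`. In both, C7 is the imine carbon and carries the carboxamide carbon C8. C7 is bonded to C2, which bears a methyl group, and C2 is doubly bonded to C6, which bears another methyl group. The products are `C[C:2](=[C:7]=N)[C:6](C)(N)[C:8](N)=O` and `C[CH:6]([C:8](N)=O)[C:2](C)=[C:7]=N`. Between reactant and product the C8-C6 bond forms and the C8-C7 bond breaks, so the carboxamide group stands on C6 in the product. The reacting atoms C8, C7, C2 and C6 form a ring of four atoms at the transition state.

The one change sits on C6 itself, the atom that receives the new bond: an amino group in one member, a hydrogen in the other.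

What would we say from the structures alone? The forecaster pictured the shift as an attack of C6 on the carbonyl carbon of the migrating group. It reasoned that the lone pair of the amino nitrogen would make C6 the better nucleophile (a mistake, since in an enamine the lone pair makes the far carbon, here C2, the nucleophilic one), and that the nitrogen could spread any positive character that develops on that side. The forecaster thought that the amino reactant would be stabilised by its own conjugation, and that its product would give this conjugation up. It expected these penalties to weigh less than the help it supposed was given to the forming bond, so the amino member should have the lower barrier.

We need energies now, and what follows is electronic energy at B3LYP-D3/TZVP in the gas phase wherever nothing else is named, with each barrier counted from the reactant as the data set optimised it on its own. The energies are the RGD1 data set's own, at B3LYP-D3/TZVP; the set assigned each saddle point to its reaction with a trained classifier and reports no path followed from any of them at a DFT level; bond orders and charges are ours, at B3LYP-D3(BJ)/def2-SVP on the data set's geometries. On which member has which barrier, the blind forecast that the amino member would have the lower barrier holds: the barrier in electronic energy at B3LYP-D3/TZVP in the gas phase (above the reactant as the data set optimised it on its own) for the hydrogen member, 81.1 kcal/mol, is higher than that for the amino member, 68.4 kcal/mol. In the computed difference, the barrier in electronic energy at B3LYP-D3/TZVP in the gas phase (above the reactant as the data set optimised it on its own) of the amino member lies 12.7 kcal/mol below that of the hydrogen member. For the size of that gap: the blind forecast of 6.0 kcal/mol for the gap by which the amino member would lie below the other, both barriers taken in electronic energy at B3LYP-D3/TZVP in the gas phase (above the reactant as the data set optimised it on its own), came out 6.7 kcal/mol too small.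

Now we look at the two saddle points, and bond orders are Wiberg bond orders in the IAO basis, at B3LYP-D3(BJ)/def2-SVP on the data set's geometries. The group stands on C6. The bond to ask about next is C8-C6, where the share of its change in bond order that C8-C6 has made at the transition state of the amino member, 31%, is smaller than that at the transition state of the hydrogen member, 37%. For the breaking bond and the mean of the two, the two members are about the same in the mean share of their change in bond order that the two forming and breaking bonds have made and the share of its change in bond order that C8-C7 has made, all at the transition state. On how evenly the bonds change, the synchronicity at the transition state of the hydrogen member, 0.81, is larger than that at the transition state of the amino member, 0.70. As to position, the transition state is central in both members. What remains is the product side of the step, where the reaction energy in electronic energy at B3LYP-D3/TZVP in the gas phase (between the molecules of the two sides, each as the data set optimised it on its own) for the amino member, 14.0 kcal/mol, is higher than that for the hydrogen member, 8.4 kcal/mol.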